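How far along its path does the saddle point of the step `CCO[C@H:1](C)[CH2:9][O:6][CH:5]=[O:7]>>CCO[C:1](C)=[CH2:9].[O:6]=[CH:5][OH:7]` lie, and where does that place the step among others of its class?

One bond has to be made and two have to be broken: H1-O7 forms, while H1-C1 and C9-O6 break. Three further bonds change their order in the same step. The step drawn here, read from left to right, is an ester pyrolysis (syn elimination of an acid from a carboxylic or carbonic ester).

The reactant is `CCO[C@H:1](C)[CH2:9][O:6][CH:5]=[O:7]`, a formate ester, and it gives two molecules: the enol ether `[CH2:9]=[C:1](C)OCC` and formic acid `[O:6]=[CH:5][OH:7]`. The reading of the reacting atoms starts at C1. This carbon is a stereocentre as drawn, and it carries the hydrogen H1, a methyl group, an ethoxy group bound through its oxygen, and the methylene carbon C9. C9 carries two hydrogens and the ester oxygen O6. O6 is joined to the formyl carbon C5, which bears one hydrogen of its own and the carbonyl oxygen O7. The ethoxy group and the methyl group thus both sit directly on C1, the carbon from which H1 departs, and C9, the carbon from which O6 departs, bears nothing besides its two hydrogens and C1.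

The account of the step runs round these atoms. H1 moves from C1 to O7. C9-O6 breaks, which separates the formate part from the carbon skeleton. C1-C9 rises to a double bond, the one that the enol ether carries. O6-C5 rises to a double bond, and C5-O7 drops to a single bond. The two oxygens on C5 therefore exchange their roles: O7, the carbonyl oxygen of the ester, ends as the hydroxyl oxygen of formic acid and bears H1, while O6, the ester oxygen, ends as the carbonyl oxygen of the acid. At the saddle point the reacting atoms H1, C1, C9, O6, C5 and O7 form a ring of six atoms. The methyl group and the ethoxy group stay on C1 throughout, and the formyl hydrogen stays on C5. In the enol ether C1 bears no hydrogen and is a stereocentre no longer, and C9 stands as a methylene end.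

Counted from the minimum at the reactant end of the path, the energies are electronic, at B3LYP-D3(BJ)/def2-SVP in the gas phase; how far a bond has come is measured by the share made of its change in Wiberg bond order from end to end of the path. The step has a barrier of 53.1 kcal/mol and a reaction energy of +2.2 kcal/mol. At the saddle point H1-O7 measures 1.40 Å (bond order 0.29), H1-C1 measures 1.26 Å (bond order 0.51) and C9-O6 measures 2.04 Å (bond order 0.36). 48%: so far, on the mean, the three forming and breaking bonds have come at the saddle point; over 208 steps of the class, computed alike, the median is 53%, and the middle eight tenths run from 50% to 55%: this step lies under the lower end of that span. Cut in two at their median reaction energy, +8.8 kcal/mol, these steps stand so: the less uphill half has its saddle points at a median of 52%, the other half at 53%: within a point of each other: in this class the two halves do not part; this step is of the less uphill half. Beside two other classes computed alike, from the most downhill on, each with its median reaction energy and the median of how far the bonds have come at its saddle points: 229 steps of the kind a 1,3-dipolar cycloaddition of a nitrone to an alkyne: -43.2 kcal/mol, 31%; 75 steps of the kind a transfer of two hydrogens from formic acid to an imine, drawn as one step: -19.4 kcal/mol, 50%; this step's own class, 208 steps: +8.8 kcal/mol, 53%. On a next step of this step's class allow for 3 points to either side of the class's median: eight of ten or more of its steps lie within that.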